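A chlorine atom and a methoxymethyl group sit on the two carbons of the ring double bond in the reaction as drawn, `COC[C:1]1=[C:10](Cl)[C:5](=[O:3])[C:7](=[O:6])[O:2]1>>COC[C:1]([C:10](Cl)=[C:5]=[O:3])=[O:2].[C-:7]#[O+:6]`. As drawn, from left to right, this step is a loss of carbon monoxide from a furan-2,3-dione to an alpha-oxoketene.

The reactant is a five-membered ring of four carbons and one oxygen. Going round it from the ring oxygen, O2 is bonded to C1, which carries the methoxymethyl group and is double-bonded to C10. C10 carries the chlorine and is bonded to C5, a ketone carbon with its oxygen O3. C5 is bonded to C7, a carbonyl carbon with its oxygen O6, and C7 closes the ring through its bond to O2. C7 therefore stands between the ketone carbon and the ring oxygen, and O6 is the only atom it bears beyond these two neighbours.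

Two bonds break in this step, O2-C7 and C7-C5, and they are the two ring bonds at C7. The ring opens, and C7 departs with O6 as carbon monoxide, the second product, in which C7-O6 rises to a triple bond. In the open-chain product, O2-C1 rises to a double bond, so C1 is now a ketone carbon that bears O2 and the methoxymethyl group. C10-C1 drops to a single bond, and C5-C10 rises to a double bond. C10 keeps its chlorine and C5 keeps O3, drawn as a double bond on both sides, which gives the new ketene unit of C10, C5 and O3.

On geometries from B3LYP-D3(BJ)/def2-SVP throughout: electronic energies in the gas phase, with barriers from the reactant at its lowest located minimum. This step's barrier is 28.7 kcal/mol at B3LYP-D3(BJ)/def2-SVP and 29.0 kcal/mol at ωB97M-V/def2-TZVP: it moves by +0.3 kcal/mol. Its class, 219 steps computed alike, has a median of -0.5 kcal/mol for that change, with eight of ten from -2.4 kcal/mol to +0.3 kcal/mol: this step lies at the upper edge of that span. The class's median move, -0.5 kcal/mol, is small: what counts on a next step of this class computed alike is the allowance: the barrier at B3LYP-D3(BJ)/def2-SVP with the median added came within 1.9 kcal/mol of the barrier at ωB97M-V/def2-TZVP in eight of ten or more of these steps. For this step too the sum came within the allowance: 28.2 kcal/mol, 0.8 kcal/mol from its barrier at ωB97M-V/def2-TZVP.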